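`[H]/[N:5]=[C:9](\C)N.C[O:1][CH2:4]C`

Four atoms, O1, C4, N5 and C9, make up the ring at the saddle point of the step `[H]/[N:5]=[C:9](\C)N.C[O:1][CH2:4]C>>C[O:1][C:9](C)(N)[NH:5][CH2:4]C`. This step is classed by the bonds that change in it: a carbon-nitrogen bond forms, a carbon-oxygen bond forms, a carbon-oxygen bond breaks and a carbon-nitrogen double bond becomes a single bond; the other members are steps that start from two molecules, taken from a public data set and computed anew, that share this pattern. The sorting looks at the changing bonds and at which of them share an atom, at nothing beyond in the molecules; the members hold up to 10 non-hydrogen atoms.

One molecule, `[H]/[N:5]=[C:9](\C)N`, is acetamidine. Its central carbon C9 carries a methyl group and an amino group and is double-bonded to N5, which bears one hydrogen. The other molecule, `C[O:1][CH2:4]C`, is ethyl methyl ether. Its oxygen O1 carries a methyl group and the methylene carbon C4, and C4 carries two hydrogens and the terminal methyl group of the ethyl chain. Every atom as drawn is neutral, on both sides of the arrow. The ether supplies one bond to be cut: C4-O1 breaks. That parts the ether into an ethyl fragment, with C4 at its end, and a methoxy fragment, with O1 at its end. The amidine supplies the double bond: C9-N5 drops to a single bond. C4-N5 forms at the nitrogen end, and O1-C9 forms at the carbon end. The product `C[O:1][C:9](C)(N)[NH:5][CH2:4]C` has a methoxy group on C9, which now bears two nitrogen atoms, one oxygen atom and one carbon atom, and an ethyl group on N5, which now bears two carbon atoms and one hydrogen.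

One level throughout, B3LYP-D3(BJ)/def2-SVP, geometries and harmonic frequencies included; 298.15 K, ideal gases at 1 atm each; in this class two molecules meet at the saddle point; each barrier is taken from the separated molecules. To reach a free energy of activation the electronic barrier is corrected for zero-point energy, for thermal enthalpy and, through minus the temperature times its change, for entropy. This step's barrier: 71.2 kcal/mol in electronic energy, 82.6 kcal/mol in free energy; the correction is +11.4 kcal/mol. The entropy term alone comes to +12.7 kcal/mol: at the saddle point two molecules move as one unit, and free motion has turned into vibration. Among 65 steps of this class the correction runs from +10.7 kcal/mol to +14.0 kcal/mol in four cases of five, with +12.3 kcal/mol as its median; the step told here lies inside that range. With only the electronic barrier of a further step in hand: add 12.3 kcal/mol, keep 1.7 kcal/mol as margin; at least four of five counted steps lay inside. Applied here the rule yields 83.5 kcal/mol, the calculation 82.6 kcal/mol; that leaves 0.9 kcal/mol, which is inside the margin. On the same geometries the more reliable ωB97M-V/def2-TZVP gives this step an electronic barrier of 79.7 kcal/mol.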